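The drawing to start from is `CC[C:9](C)=[C:3]=O.CCC[CH:7]=[O:1]>>CCC[C@H:7]1[C@:9](C)(CC)[C:3](=O)[O:1]1`. I look first at what hangs on the carbons that have to join. C9 is the end carbon of the ketene. It carries a methyl group and an ethyl group and has no hydrogen on it. Its neighbour C3 is the middle carbon of the ketene, double-bonded to C9 on one side and to its own oxygen on the other, with no other group attached. On the aldehyde, C7 is the carbonyl carbon, with a propyl chain and a single hydrogen, and O1 is the carbonyl oxygen, double-bonded to C7. Neither partner contains a ring.

Now the right-hand side. The product is a beta-lactone, and it has one ring with four atoms in it. Walking round that ring gives O1, C3, C9, C7 and back to O1. C9-C7 forms as a new carbon-carbon bond, and C3-O1 forms as a new carbon-oxygen bond. C9-C3 drops to a single bond, and C7-O1 drops to a single bond. The oxygen on C3 stays where it was and becomes the carbonyl oxygen of the lactone. C9 ends up with four carbon neighbours: the methyl group, the ethyl group, C3 and C7. C7 ends up bearing the propyl chain, its hydrogen, O1 and C9. Both C9 and C7 are stereocentres in the product as drawn, and the drawing gives one definite arrangement at the pair.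

How high is the barrier on the way to this ring? Each number in a solvent rests on single points at the gas-phase geometries, in electronic energy at B3LYP-D3(BJ)/def2-SVP, and is set against the gas phase; the barrier is counted from the complex of the two partners; up to 0.5 kcal/mol counts as about the same. In the calculation, this step has a barrier of 27.4 kcal/mol in the gas phase. In acetonitrile the conductor-like model lowers the barrier by 0.9 kcal/mol and SMD lowers it by 1.2 kcal/mol. In toluene the conductor-like model lowers the barrier by 0.5 kcal/mol and SMD lowers it by 0.7 kcal/mol: the first counts as about the same as in the gas phase. Between the two solvents in the conductor-like model the barrier differs by 0.4 kcal/mol, which counts as about the same. Charges are IAO charges. The labelled atoms are C9 and C3 of the ketene and C7 and O1 of the aldehyde: C9-C7 and C3-O1 form as new bonds, and C9-C3 and C7-O1 each drop to a single bond. At the transition state the labelled atoms bear about as much charge, signs aside, as at the reactant end of the path. In every 100 steps computed alike whose labelled atoms bear about as much charge, signs aside, at the transition state, acetonitrile in the conductor-like model lowers the barrier in 51, raises it in 16 and leaves it about the same in 33: this step belongs to the 51 with the lower barrier; in SMD acetonitrile lowers this step's barrier.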